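The problem as it is set: for the step `C[N:8]([CH3:1])[CH2:9][O:3]N>>C[N:8]=[CH2:9].N[O:3][CH3:1]`, how high is the barrier, and what is the reaction energy? The convention is this: barriers are counted from the reactant as the data set optimised it on its own; unless something else is named they are given in electronic energy, in the gas phase, at B3LYP-D3/TZVP. Bond orders and charges are ours, at B3LYP-D3(BJ)/def2-SVP on the geometries of the RGD1 data set; the energies are that set's own, at B3LYP-D3/TZVP; the set assigned the saddle point to this reaction with a trained classifier, and it reports no path followed from it at a DFT level.

The solution begins with the drawn structures. In the reactant `C[N:8]([CH3:1])[CH2:9][O:3]N`, N8 carries two methyl groups, one of them C1, and the methylene carbon C9; C9 is bonded to O3, and O3 bears an amino group. The products are `[CH2:9]=[N:8]C` and `[CH3:1][O:3]N`. Setting the two sides next to each other shows what must change. C1-O3 forms. C1-N8 breaks. C9-O3 breaks. C9-N8 rises to a double bond. The four reacting atoms, N8, C9, O3 and C1, make up a ring of four at the transition state, and a methyl carbon sits in that ring between the nitrogen and the oxygen.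

A solver then has to ask three things: how high the climb is, how long C1-N8 is at the saddle point, and how long C9-O3 is there.

On the height, the forecaster reasoned that a methyl group handed over inside so small a ring would have to flatten toward a five-coordinate arrangement. It reasoned that such a carbon would be poorly served electronically, and that the lone pairs of nitrogen and oxygen would be forced into awkward orientations. The forecaster thought that the lone pair on N8 should push toward C9 and help expel the oxygen, and that the amino group on O3 would do little for the departing oxygen. From this it expected a height like that of other disfavoured methyl shifts.

The calculation gives an 86.4 kcal/mol barrier in electronic energy at B3LYP-D3/TZVP in the gas phase (above the reactant as the data set optimised it on its own). On the height of the climb: the blind forecast of 48.0 kcal/mol for the barrier in electronic energy at B3LYP-D3/TZVP in the gas phase (above the reactant as the data set optimised it on its own) lies 38.4 kcal/mol under the calculated value.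

On the geometry, the forecaster pictured the methyl carbon between its two heteroatoms, and it expected both partial bonds to be stretched. For C9-O3 the forecaster argued that the imine would be completed only as the methyl group leaves, and it expected this bond to be stretched as well, though somewhat held back.

At the saddle point the calculation places C1-O3 at 2.02 Å and C1-N8 at 2.26 Å and C9-O3 at 1.68 Å at the transition state. On the methyl-nitrogen distance: the forecast of 2.15 Å for C1-N8 is 0.11 Å shorter than the calculated value and counts as a hit. On the methylene-oxygen distance: the forecast of 1.95 Å for C9-O3 is 0.27 Å longer than the calculated value.

Distances alone do not say what remains of each bond, and bond orders are the next thing to consult; the charges are IAO charges and the bond orders are of Wiberg's kind, in the IAO basis, at B3LYP-D3(BJ)/def2-SVP on the data set's geometries. The calculation finds C1-O3 with a bond order of 0.42 at the transition state and C1-N8 with a bond order of 0.42. For the two breaking bonds, the bond order of C9-O3 at the transition state, 0.59, is larger than that of C1-N8, 0.42. The fourth side of the ring is C9-N8 with a bond order of 1.37 at the transition state. Expressed as shares of each bond's change: C1-O3 has made 43% of its change in bond order, C1-N8 has made 58% of its change in bond order, and C9-O3 has made 36% of its change in bond order. As a summary figure, on average the three forming and breaking bonds stand at 46% of their change in bond order, and the saddle point is central.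

The second quantity asked for compares the two sides. The calculation gives a reaction energy of 21.7 kcal/mol in electronic energy at B3LYP-D3/TZVP in the gas phase (between the molecules of the two sides, each as the data set optimised it on its own). For the back reaction of imine and methoxyamine it gives a reverse barrier of 64.8 kcal/mol in electronic energy at B3LYP-D3/TZVP in the gas phase (above the separate products, each as the data set optimised it on its own).

Answer: a barrier of 86.4 kcal/mol in electronic energy at B3LYP-D3/TZVP in the gas phase (above the reactant as the data set optimised it on its own); a reaction energy of 21.7 kcal/mol in electronic energy at B3LYP-D3/TZVP in the gas phase (between the molecules of the two sides, each as the data set optimised it on its own).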